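`Cc1ccc(/[N:7]=[CH:9]/[CH:6]=[CH:5]\[O:1][C:4](C)=O)cc1`

You have two bonds to keep in view, N7-C4 and O1-C4; find them in the reaction: `Cc1ccc(/[N:7]=[CH:9]/[CH:6]=[CH:5]\[O:1][C:4](C)=O)cc1>>Cc1ccc([N:7]([C:4](C)=O)/[CH:9]=[CH:6]\[CH:5]=[O:1])cc1`. The step drawn here, read from left to right, is a 1,5-shift of an acyl group from oxygen to nitrogen.

What is the molecule on the left? It is an open chain with an ester at one end and an imine at the other. O1 is the ester's singly bonded oxygen, joined to C4 and to C5. C4 is the carbonyl carbon of an acetyl group, with a methyl group and a doubly bonded oxygen on it. C5 carries one hydrogen and is double-bonded to C6; C6 joins C9; and C9 is double-bonded to N7, which bears a para-tolyl ring. Across the double bond between C5 and C6, O1 and C9 stand cis as drawn.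

And on the right? You find an aldehyde at C5 and an amide at N7. N7-C4 is the new bond, and O1-C4 is lost: C4 passes from O1 to N7. How do the bonds of the chain answer that? C5-O1 rises to a double bond, C6-C5 drops to a single bond, C9-C6 rises to a double bond, and N7-C9 drops to a single bond. What does N7 carry now? Three carbons: C4, C9 and the ring carbon of the tolyl group. O1 has C5 as its one neighbour. Across the double bond between C6 and C9, C5 and N7 stand cis as drawn.

Both levels are run on one set of geometries, from B3LYP-D3(BJ)/def2-SVP; electronic energies in the gas phase are used throughout; each reaction energy is taken between the reactant and the product, each at its lowest located minimum. From B3LYP-D3(BJ)/def2-SVP to B3LYP-D3(BJ)/def2-TZVP this step's reaction energy goes from -6.3 kcal/mol to -5.3 kcal/mol: the reaction energy shifts by +1.0 kcal/mol. Within the class, over 156 counted steps, the shift has its median at +1.5 kcal/mol; +0.6 kcal/mol to +2.4 kcal/mol holds eight of ten; among those counted, this step lies inside that span. With a further step of this class in hand, add 1.5 kcal/mol to the value at B3LYP-D3(BJ)/def2-SVP, and the result estimates its reaction energy at B3LYP-D3(BJ)/def2-TZVP, with a margin of 0.9 kcal/mol (how far the span above reaches from its median); it is the shift's spread that the margin measures: how near either level comes to the true value is another matter. This step by the rule: -6.3 kcal/mol plus 1.5 kcal/mol comes to -4.8 kcal/mol; the calculation at B3LYP-D3(BJ)/def2-TZVP has -5.3 kcal/mol; the difference, 0.5 kcal/mol, is inside the margin.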